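Let us start with what the drawing gives us: `C[C@H:9]1[C:8](=O)[CH:4]=[C:5]1c1ccco1>>C/[CH:9]=[C:5](/c1ccco1)[CH:4]=[C:8]=O`. On the left we have a four-membered ring of carbons, C4, C5, C8 and C9. C8 carries the carbonyl oxygen, C9 carries a methyl group and one hydrogen, C4 carries one hydrogen, and C5 carries the furan ring. C4 and C5 share the double bond of the ring. The carbonyl carbon and the methyl-bearing carbon are direct neighbours, and the furan ring stands on C5, right next to C9.

As drawn, from left to right, this step is an electrocyclic ring opening of a cyclobutenone to a vinylketene.

Reading across to the right-hand side, we see that C8-C9 breaks. C8-C4 rises to a double bond, and C5-C9 gains double-bond character. C4-C5 drops to a single bond. C8 now ends the chain with its oxygen, and the methyl group and the furan ring stand on the two carbons of the new alkene.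

Three questions go on the board. How high is the saddle point of this opening above the ring? What energy separates the two ends of the path? And how far do those numbers differ from one level to the next?

The saddle point and the minima on both sides were optimised at B3LYP-D3(BJ)/def2-SVP, and each further level we write up is a single point on those geometries. We fix the setting, unless another is named: electronic energy, B3LYP-D3(BJ)/def2-SVP, the gas phase, with a barrier measured from the reactant at its lowest located minimum. For the climb to the saddle point, the calculation finds a 29.3 kcal/mol barrier at B3LYP-D3(BJ)/def2-SVP in the gas phase, in electronic energy, above the reactant at its lowest located minimum. For the overall step, it gives a 0.4 kcal/mol reaction energy at B3LYP-D3(BJ)/def2-SVP in the gas phase, in electronic energy, between the reactant and the product, each at its lowest located minimum.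

Now we write a second name on the board, M06-2X/6-31G(d). Its single point at the saddle point gives a 32.6 kcal/mol barrier at M06-2X/6-31G(d)//B3LYP-D3(BJ)/def2-SVP in the gas phase, in electronic energy, above the reactant at its lowest located minimum. For the overall step, we then have a 2.9 kcal/mol reaction energy at M06-2X/6-31G(d)//B3LYP-D3(BJ)/def2-SVP in the gas phase, in electronic energy, between the reactant and the product, each at its lowest located minimum. Set against B3LYP-D3(BJ)/def2-SVP, M06-2X/6-31G(d)//B3LYP-D3(BJ)/def2-SVP raises the barrier, counted from the reactant at its lowest located minimum, by 3.3 kcal/mol; both barriers are in electronic energy in the gas phase.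

The third name is PBE0-D3(BJ)/def2-TZVP. Here the saddle point comes out with a 31.1 kcal/mol barrier at PBE0-D3(BJ)/def2-TZVP//B3LYP-D3(BJ)/def2-SVP in the gas phase, in electronic energy, above the reactant at its lowest located minimum. The overall step stands at a 4.4 kcal/mol reaction energy at PBE0-D3(BJ)/def2-TZVP//B3LYP-D3(BJ)/def2-SVP in the gas phase, in electronic energy, between the reactant and the product, each at its lowest located minimum. Set against B3LYP-D3(BJ)/def2-SVP, PBE0-D3(BJ)/def2-TZVP//B3LYP-D3(BJ)/def2-SVP raises the barrier, counted from the reactant at its lowest located minimum, by 1.8 kcal/mol; both barriers are in electronic energy in the gas phase.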